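`C1C[C:1](=[O+:7][O-:3])C1.C1CC1C[SH:5]`

Three bonds are on my list for this step: C1-S5 has to form, O3-H5 has to form, and S5-H5 has to break. Drawn out with atom labels, the reaction is `C1C[C:1](=[O+:7][O-:3])C1.C1CC1C[SH:5]>>C1C[C:1]([O:7][OH:3])([S:5]CC2CC2)C1`. As drawn, from left to right, this step is an addition of the S-H bond of a single thiol molecule across a carbonyl oxide, computed in the gas phase.

The carbonyl oxide is built on a four-membered carbon ring. Its ring carbon C1 carries O7, which bears the formal positive charge, and O7 carries O3, which bears the formal negative charge. C1 and O7 are joined by a double bond as drawn. The thiol has a three-membered carbon ring on a methylene group. That methylene group holds S5, and S5 holds H5. On the right of the arrow, C1 carries both S5 and O7, the chain runs on from O7 to O3, and the former H5 sits on O3. C1-O7 drops to a single bond. Both carbon rings stay as drawn. So H5 has to change hands, from S5 to O3, and S5 has to end up on C1.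

Three things are open for me: where the top of the climb lies, how high it is, and how the two bonds at H5 change against each other. Now the ground rules for the numbers. Here the level is B3LYP-D3(BJ)/def2-SVP in the gas phase, energies are told in electronic energy and a barrier is measured from the complex of the two partners, save where something else is named. Bond orders are Wiberg bond orders in the IAO basis.

Start with C1-S5, O3-H5 and S5-H5. 2% of the way along the stretch of the path in which the bonds change, the electronic energy at B3LYP-D3(BJ)/def2-SVP in the gas phase lies 0.6 kcal/mol above the complex of the two partners; C1-S5 measures 2.86 Å (bond order 0.11), O3-H5 measures 1.93 Å (0.08), S5-H5 measures 1.38 Å (0.89).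

Where on the path does the transition state lie? The transition state comes at 26% of the stretch of the path in which the bonds change. How high is the climb to it? The calculation gives a barrier of 1.3 kcal/mol in electronic energy above the complex of the two partners at B3LYP-D3(BJ)/def2-SVP in the gas phase. Right beside it stands a barrier of 3.3 kcal/mol in electronic energy above the complex of the two partners at ωB97M-V/def2-TZVP//B3LYP-D3(BJ)/def2-SVP in the gas phase. How far have the bonds moved by then? The three forming and breaking bonds have made 18% of their change in bond order at the transition state, on average: by that measure (under 40% early, over 60% late) it is early; where it lies on the way, in per cent of the stretch, is another measure.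

How do O3-H5 and S5-H5 compare at the transition state? At the transition state, O3-H5 and S5-H5 are about equally far along. Do O3-H5 and S5-H5 change together along the path, or one after the other? Along the path O3-H5 and S5-H5 change together. Where does each of them reach half of its change? O3-H5 reaches half of its change at 40% of the stretch of the path in which the bonds change, and S5-H5 reaches half of its change at 41% of that stretch. And C1-S5? C1-S5 reaches half of its change at 43% of that stretch.

Now the same three bonds once more, C1-S5, O3-H5 and S5-H5. 74% of the way along the stretch of the path in which the bonds change, the electronic energy at B3LYP-D3(BJ)/def2-SVP in the gas phase lies 22.1 kcal/mol below the complex of the two partners; C1-S5 measures 2.19 Å (bond order 0.78), O3-H5 measures 1.00 Å (0.74), S5-H5 measures 2.07 Å (0.15). The point at 74% of that stretch is not the path's end: its energy stands 13.0 kcal/mol above the minimum at the product end of the path. For the step as a whole, the calculation has a reaction energy of -35.1 kcal/mol in electronic energy between the minima at the two ends of the path at B3LYP-D3(BJ)/def2-SVP in the gas phase.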